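`C/[C:2](C[C@H:4](O)[CH:8]=O)=[CH:7]\N`

Which bonds have to be made and broken between C2, C4, C7 and C8 in `C/[C:2](C[C@H:4](O)[CH:8]=O)=[CH:7]\N>>C[C@:2]1([C@@H:7](N)[CH:8]=O)C[C@@H:4]1O`?

In this step, as in every member of its class, two carbon-carbon bonds form, a carbon-carbon bond breaks and a carbon-carbon double bond becomes a single bond; the members are steps that start from one molecule, all from a public data set and recomputed here. Of a structure only the changing bonds, and which of them have an atom in common, decide on membership; 10 non-hydrogen atoms is the largest member's size.

Start with the reactant, an open chain. C2 and C7 share its carbon-carbon double bond. C2 carries a methyl group and a methylene group, and C7 carries an amino group and one hydrogen. The methylene group links C2 to C4, which carries a hydroxyl group, one hydrogen and C8, the carbon of an aldehyde group.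

Now the changes. C4-C8 breaks, so the aldehyde group is lost from C4. C8-C7 forms, so that group now stands on C7, and C2-C7 drops to a single bond. C4-C2 forms in the same step, joining the two carbons on either side of the methylene group, so a three-membered ring of C2, C4 and the methylene carbon closes. Outside this ring, C2 now bears the methyl group and C7, C4 bears the hydroxyl group and one hydrogen, and C7 bears the amino group, one hydrogen and the aldehyde group. As drawn, C2, C4 and C7 are stereocentres of the product.

B3LYP-D3(BJ)/def2-SVP, gas phase, for energies, geometries and harmonic frequencies alike; in this class one molecule passes through the saddle point, and both barriers count from the minimum at the reactant end of the path. Vibrations keep half a quantum each even at absolute zero: the zero-point energy; its change on the way to the saddle point goes into the barrier. This step's barrier goes from 60.8 kcal/mol in electronic energy to 59.9 kcal/mol with zero-point energy: by -0.9 kcal/mol. 257 steps counted for the class: a median correction of -2.0 kcal/mol, four in five between -3.1 kcal/mol and -1.3 kcal/mol; this step's correction lies over that range. A margin of 1.1 kcal/mol around the electronic barrier less 2.0 kcal/mol took in at least four in five of these steps: keep it for a further step. Checked on this step itself: 58.8 kcal/mol from the rule, 59.9 kcal/mol from the calculation, a distance of 1.1 kcal/mol, inside the margin; the margin is the greater distance from the median to an end of the range, so a step past the end nearer the median may still fall inside it.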